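What the forecaster had to go on: the structures, the bonds that change, the level, the medium and the question asked. What it did not have: any number from the calculation, so no energy, no length and no bond order. Everything in the first part of these notes comes from looking at drawings.

The reaction as drawn: `F[C:1]F.COC(=O)c1ccc([C:4]#[C:3]C(F)(F)F)cc1>>COC(=O)c1ccc([C:4]2=[C:3](C(F)(F)F)[C:1]2(F)F)cc1`.

As drawn, from left to right, this step is an addition of a singlet carbene to an alkyne (a cyclopropene forms).

Partner A is `F[C:1]F`, which bears C1, and partner B is `COC(=O)c1ccc([C:4]#[C:3]C(F)(F)F)cc1`, which bears C3 and C4.

Reading the drawing first. C1 carries two fluorines and bonds to nothing else on the left-hand side. In partner B, C3 carries the trifluoromethyl group and C4 is attached to the benzene ring. The para position of that ring carries the methyl ester. On the product side C1 is bonded to both C3 and C4 and keeps its two fluorines. The bonds C1-C3 and C1-C4 form, and C4-C3 is drawn triple in partner B and double in the product. The product ring has three atoms.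

Now the reasoning from those drawings. The forecaster reasoned that the two fluorines would donate into the empty p orbital of the carbene and tame it. It pictured an ambiphile that could attack with both that empty orbital and its lone pair. The alkyne was expected to be electron-poor at both ends. That pattern should suppress the electrophilic mode of the carbene. The forecaster concluded that donation from the lone pair into the antibonding pi orbital of the alkyne would be the more important interaction. That orbital was expected to be polarized toward C4, away from the trifluoromethyl group. C1-C4 should therefore be clearly the shorter of the two forming bonds at the transition state. The forecaster reasoned that a stabilized carbene and a deactivated alkyne would push the barrier up. It assumed that counting from the complex would add little extra cost. Two strong sigma bonds replacing one pi bond should make the step strongly exothermic. The forecaster inferred from that exothermicity that the transition state would be early, with both forming bonds still long.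

Now the calculation. The level is ωB97M-V/def2-TZVP//B3LYP-D3(BJ)/def2-SVP in the gas phase and the energies are given in free energy (harmonic, 1 M), unless something else is named; a barrier is counted from the complex of the two partners.

Taking the step as a whole, the calculation arrives at a reaction energy in free energy (harmonic, 1 M) between the minima at the two ends of the path at ωB97M-V/def2-TZVP//B3LYP-D3(BJ)/def2-SVP in the gas phase that comes to -42.6 kcal/mol.

Next, how high is the climb? For the saddle point, keeping the structures of the saddle point and of the minima on both sides as B3LYP-D3(BJ)/def2-SVP gave them, the barrier in free energy (harmonic, 1 M) above the complex of the two partners in the gas phase is 6.6 kcal/mol at B3LYP-D3(BJ)/def2-SVP, 6.3 kcal/mol at B3LYP-D3(BJ)/6-31G(d), 6.6 kcal/mol at B3LYP-D3(BJ)/def2-TZVP, 9.4 kcal/mol at ωB97X-D/6-311+G(d,p) and 10.4 kcal/mol at ωB97M-V/def2-TZVP. The blind forecast of 19.0 kcal/mol for the barrier in free energy (harmonic, 1 M) above the complex of the two partners at ωB97M-V/def2-TZVP//B3LYP-D3(BJ)/def2-SVP in the gas phase was 8.6 kcal/mol too high.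

On to the geometry of the saddle point. The optimised structure has C1-C4 measuring 2.70 Å at the transition state. The forecast of 2.08 Å for C1-C4 was 0.62 Å too short.

The other forming bond shows C1-C3 measuring 2.15 Å. The forecast of 2.48 Å for C1-C3 was 0.33 Å too long.

For scale, the cyclopropene ends up with C1-C4 measuring 1.46 Å at the product end of the path and C1-C3 measuring 1.45 Å.

How much bonding is there at the saddle point? Bond orders are Wiberg bond orders in the IAO basis and charges are IAO charges, at B3LYP-D3(BJ)/def2-SVP. The calculation puts down a bond order of 0.18 for C1-C4 at the transition state, a bond order of 0.27 for C1-C3 and a bond order of 2.48 for C4-C3.

How far have the forming bonds come? C1-C4 has covered 17% of the way to its product bond order, and C1-C3 has covered 26% of the way to its product bond order. The two forming bonds have made 22% of their change in bond order on average.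

For the overall course of the step, the path runs in two stages through a single transition state, with no minimum between them.

As to where the saddle point sits on the path, the blind forecast that the transition state would be early holds: this is an early transition state.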